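`FC(F)(F)[S@:9]([S:8][CH3:6])=[O:7]`

Trust nothing yet. Five atoms form the ring in which the bonds change: H6, C6, S8, S9 and O7. The drawing states what goes in and what comes out: `FC(F)(F)[S@:9]([S:8][CH3:6])=[O:7]>>[CH2:6]=[S:8].FC(F)(F)[S:9][OH:7]`. As drawn, from left to right, this step is a syn elimination of a thiosulfinate over five centres, giving a thiocarbonyl compound and a sulfenic acid.

Read the left side atom by atom. C6 is a methyl carbon, and H6 is one of its three hydrogens. C6 is bonded to S8, S8 is bonded to S9, and S9 carries the trifluoromethyl group and a double bond to O7. On the right side, C6 and S8 stand as the thiocarbonyl compound `[CH2:6]=[S:8]`. S9 keeps the trifluoromethyl group and O7, which now carries the former H6, in the sulfenic acid `[OH:7][S:9]C(F)(F)F`. One bond forms, H6-O7; two break, H6-C6 and S8-S9. In the drawing, C6-S8 rises to a double bond and S9-O7 drops to a single bond.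

Nothing in the drawing says where along the path these changes happen or what they cost in energy, so each claim has to be checked against the calculation. Terms come before numbers: unless something else is named, an energy here is an electronic energy at B3LYP-D3(BJ)/def2-SVP in the gas phase, and a barrier is counted from the minimum at the reactant end of the path. For the bonds, bond orders are Wiberg bond orders in the IAO basis.

Take H6 and S8-S9 at the opening of the stretch in which the bonds change. Where do they stand? At 1% of the stretch of the path in which the bonds change the electronic energy at B3LYP-D3(BJ)/def2-SVP in the gas phase is 2.1 kcal/mol above the minimum at the reactant end of the path, with H6-O7 at 1.95 Å (bond order 0.06), H6-C6 at 1.11 Å (0.89), S8-S9 at 2.30 Å (0.71).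

Where does the transition state lie? The transition state lies at 51% of the stretch of the path in which the bonds change. How high does it stand? The calculation finds a barrier in electronic energy above the minimum at the reactant end of the path at B3LYP-D3(BJ)/def2-SVP in the gas phase that comes to 17.9 kcal/mol. Beside it stands a barrier in electronic energy above the minimum at the reactant end of the path at ωB97M-V/def2-TZVP//B3LYP-D3(BJ)/def2-SVP in the gas phase that comes to 29.4 kcal/mol.

How far along is each bond at that saddle point? H6-O7, H6-C6 and S8-S9 are about equally far along at the transition state. How much of the change in bond order has been made there? The three forming and breaking bonds have made 56% of their change in bond order at the transition state, on average: by that measure (under 40% early, over 60% late) it is central; where it lies on the way, in per cent of the stretch, is another measure.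

Do H6-C6 and H6-O7 change together, or one after the other? Along the path H6-C6 and H6-O7 change together. By what count? H6-C6 is half changed at 49% of the stretch of the path in which the bonds change, and H6-O7 is half changed at 50% of that stretch. What of S8-S9? S8-S9 is half changed at 49% of that stretch. Along the path the bonds change in one stage.

What remains of H6-C6 and S8-S9 at the close of the stretch? At 99% of the stretch of the path in which the bonds change the electronic energy at B3LYP-D3(BJ)/def2-SVP in the gas phase is 11.3 kcal/mol above the minimum at the reactant end of the path, with H6-O7 at 0.99 Å (bond order 0.78), H6-C6 at 1.98 Å (0.08), S8-S9 at 2.90 Å (0.13). Next comes a reaction energy of 10.5 kcal/mol in electronic energy between the minima at the two ends of the path at B3LYP-D3(BJ)/def2-SVP in the gas phase. Oxidised sulfur needs a larger basis than def2-SVP. This step's reaction energy is better taken from ωB97M-V/def2-TZVP, which on the same geometries gives +19.1 kcal/mol.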